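Two molecules meet here, and they can meet in two ways. `COc1ccc([N:5]=[N+:8]=[N-:1])cc1` carries a chain of three nitrogen atoms on a benzene ring that also bears a methoxy group: N5 is bonded to the ring, N8 stands in the middle and N1 is the terminal atom. `CO[C:7]#[CH:6]` has a carbon-carbon triple bond between C7, which bears a methoxy group, and C6, which bears a hydrogen.

Each end of the nitrogen chain has to find one carbon of the triple bond, and the result in either case is a five-membered ring of three nitrogens and two carbons. What differs is the pairing. On the substituted carbon at terminal nitrogen path, `COc1ccc([N:5]=[N+:8]=[N-:1])cc1.CO[C:7]#[CH:6]>>COc1ccc(-[n:5]2[n:8][n:1][c:7](OC)[cH:6]2)cc1`, the new bonds are N5-C6 and N1-C7: the carbon with the methoxy group is joined to the terminal nitrogen. On the substituted carbon at substituted nitrogen path, `COc1ccc([N:5]=[N+:8]=[N-:1])cc1.CO[C:7]#[CH:6]>>COc1ccc(-[n:5]2[n:8][n:1][cH:6][c:7]2OC)cc1`, the new bonds are N5-C7 and N1-C6: that same carbon is joined to the nitrogen on the benzene ring. The two products are `COc1ccc(-n2cc(OC)nn2)cc1` and `COc1ccc(-n2nncc2OC)cc1`.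

Three things are open. How close have the new bonds come at each transition state? How high is each barrier? Which pairing has the smaller barrier, and by how much?

Take the pairing that puts C7 on the terminal nitrogen. Which of its two new bonds is the shorter at the saddle point? N5-C6 at the transition state of the substituted carbon at terminal nitrogen path, 2.21 Å, is shorter than N1-C7, 2.26 Å.

The same question goes to the other pairing, where the two carbons have exchanged partners. N5-C7 at the transition state of the substituted carbon at substituted nitrogen path, 2.17 Å, is shorter than N1-C6, 2.22 Å. On this path the reacting atoms form a ring of five atoms at the transition state.

A distance says where two atoms stand at the saddle point, and it leaves open how much of each new bond exists there. How far has each bond come, then, measured by its bond order? Here the bond orders are of Wiberg's kind, in the IAO basis, at B3LYP-D3(BJ)/def2-SVP. The transition state is early in both paths. Within each saddle point, the two forming bonds can be set beside each other: at the transition state of the substituted carbon at terminal nitrogen path, N5-C6 and N1-C7 are about equally far along, and at the transition state of the substituted carbon at substituted nitrogen path, N1-C6 and N5-C7 are about equally far along. The two paths are about the same in the mean share of their change in bond order that the two forming bonds have made and the synchronicity, all at the transition state.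

Now the heights of the two saddle points. Unless something else is named, barriers are counted from the separated molecules and given in electronic energy, in the gas phase, at ωB97M-V/def2-TZVP//B3LYP-D3(BJ)/def2-SVP. In the calculation, from the substituted carbon at substituted nitrogen path to the substituted carbon at terminal nitrogen path the barrier in electronic energy above the separated molecules at ωB97M-V/def2-TZVP//B3LYP-D3(BJ)/def2-SVP in the gas phase goes up by 3.6 kcal/mol, from 18.3 kcal/mol to 21.9 kcal/mol. The substituted carbon at substituted nitrogen path is favoured over the substituted carbon at terminal nitrogen path, of the paths computed.

Two further comparisons remain. What lies at the far end of each path, once the ring is closed? The reaction energy in electronic energy between the separate, relaxed molecules of the two sides at ωB97M-V/def2-TZVP//B3LYP-D3(BJ)/def2-SVP in the gas phase on the substituted carbon at terminal nitrogen path, -80.6 kcal/mol, is lower than that on the substituted carbon at substituted nitrogen path, -78.5 kcal/mol.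

One more view of the two saddle points comes from the method that produced their geometries. The barrier in electronic energy above the separated molecules at B3LYP-D3(BJ)/def2-SVP in the gas phase on the substituted carbon at terminal nitrogen path, 15.4 kcal/mol, is higher than that on the substituted carbon at substituted nitrogen path, 12.9 kcal/mol.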